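`Cl[C:7]#[N+:6][N-:3]c1ccccc1.C[C:2]#[C:1]C(F)(F)F`

C7-C1 and N3-C2 are the two bonds that have to be made in `Cl[C:7]#[N+:6][N-:3]c1ccccc1.C[C:2]#[C:1]C(F)(F)F>>C[c:2]1[n:3](-c2ccccc2)[n:6][c:7](Cl)[c:1]1C(F)(F)F`, and C7-N6 and C1-C2 each drop from a triple bond to a double bond.

The step drawn here, read from left to right, is a 1,3-dipolar cycloaddition of a nitrile imine to an alkyne.

What does the nitrile imine bring to these bonds? It is a chain of three atoms, C7, N6 and N3. C7 carries a chlorine atom and a triple bond to N6, which bears the formal positive charge. N6 has a single bond to N3, which bears the formal negative charge and a phenyl group.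

What does the alkyne bring? Its two ends differ: C1 carries the trifluoromethyl group and C2 carries a methyl group.

Which end of the chain meets which end of the alkyne? The carbon with the chlorine atom joins the carbon with the trifluoromethyl group through C7-C1. The nitrogen with the phenyl group joins the carbon with the methyl group through N3-C2.

What is new in the product? It is an uncharged pyrazole, `C[c:2]1[c:1](C(F)(F)F)[c:7](Cl)[n:6][n:3]1-c1ccccc1`: a new five-membered ring in which N3 bears the phenyl group, C2 the methyl group, C1 the trifluoromethyl group and C7 the chlorine atom.

Barriers from the complex of the two partners, in electronic energy, in the gas phase, on geometries optimised at B3LYP-D3(BJ)/def2-SVP.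

The barrier of this step: 9.3 kcal/mol at M06-2X/def2-TZVP; 8.3 kcal/mol at ωB97M-V/def2-TZVP; the move, -1.0 kcal/mol.

The moves of 121 steps computed alike in its class have the median -1.3 kcal/mol; eight of ten of those steps lie between -1.9 kcal/mol and -0.9 kcal/mol: this step lies inside that span.

For a next step computed alike expect the barrier at ωB97M-V/def2-TZVP within 0.6 kcal/mol of its barrier at M06-2X/def2-TZVP plus the class's median: eight of ten or more of the counted steps lay inside.

This step's own barriers, 9.3 kcal/mol at M06-2X/def2-TZVP and 8.3 kcal/mol at ωB97M-V/def2-TZVP, differ by 1.0 kcal/mol; adding the median gives 8.0 kcal/mol and leaves 0.3 kcal/mol: within the allowance.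

This step is itself among the 121 steps counted.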